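In `C[c:6]1[n:5][n:11][cH:2][n:10][n:1]1` a methyl group sits on C6 and a hydrogen on C2, the two ring carbons that take up the alkyne `CC(C)[C:4]#[CH:9]`. The reaction as drawn is `C[c:6]1[n:5][n:11][cH:2][n:10][n:1]1.CC(C)[C:4]#[CH:9]>>CC(C)[C:4]1=[CH:9][C@H:2]2[N:11]=[N:5][C@:6]1(C)[N:1]=[N:10]2`. Two bonds form, C6-C4 and C2-C9, while N1-N10 and N5-N11 rise to double bonds and C4-C9 drops from a triple to a double bond. The group that varies stands on C4, an atom that gains a bond, and C9 at the other end of the alkyne carries a hydrogen. The tert-butyl member has the alkyne `C#CC(C)(C)C` in its place; the ring partner is the same.

The forecaster judged the two alkyl groups nearly alike in their electronic effect on the alkyne. The forecaster argued that the difference would have to come from the approach of C4 to C6, where the group on C4 would be pushed toward the ring methyl. An isopropyl group should be able to turn its hydrogen toward that methyl and tuck its own two methyls away. A tert-butyl group would have no such escape, and it should resist the bending of the alkyne at C4 more strongly. The forecaster expected the isopropyl member to have the lower barrier and named a figure for the gap.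

Here the level is ωB97M-V/def2-TZVP//B3LYP-D3(BJ)/def2-SVP in the gas phase, energies are told in electronic energy and a barrier is measured from the separated molecules, save where something else is named. The blind forecast that the isopropyl member would have the lower barrier holds: the barrier in electronic energy above the separated molecules at ωB97M-V/def2-TZVP//B3LYP-D3(BJ)/def2-SVP in the gas phase for the tert-butyl member, 24.1 kcal/mol, is higher than that for the isopropyl member, 18.8 kcal/mol. Concerning the size of the gap, the blind forecast of 2.0 kcal/mol for the gap by which the isopropyl member would lie below the other, both barriers taken in electronic energy above the separated molecules at ωB97M-V/def2-TZVP//B3LYP-D3(BJ)/def2-SVP in the gas phase, came out 3.3 kcal/mol too small. For the change of group on C4 itself, the barrier in electronic energy above the separated molecules at ωB97M-V/def2-TZVP//B3LYP-D3(BJ)/def2-SVP in the gas phase of the isopropyl member lies 5.3 kcal/mol below that of the tert-butyl member. Beside these stands a second pair of barriers: the barrier in electronic energy above the separated molecules at B3LYP-D3(BJ)/def2-SVP in the gas phase for the tert-butyl member, 18.9 kcal/mol, is higher than that for the isopropyl member, 14.4 kcal/mol.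

The transition states come next. By bond order is meant the Wiberg bond order in the IAO basis, by charge the IAO charge, at B3LYP-D3(BJ)/def2-SVP. The varied group stands on C4. The next bond to ask about is C6-C4. At the saddle point, C6-C4 at the transition state of the isopropyl member, 2.37 Å, is shorter than that bond at the transition state of the tert-butyl member, 2.54 Å. The other new bond joins the hydrogen-bearing carbons C2 and C9, and there C2-C9 at the transition state of the isopropyl member, 2.06 Å, is longer than that bond at the transition state of the tert-butyl member, 1.99 Å. Within one member the two distances can also be set against each other. Inside the isopropyl member, C6-C4 at the transition state of the isopropyl member, 2.37 Å, is longer than C2-C9, 2.06 Å. Inside the tert-butyl member, C2-C9 at the transition state of the tert-butyl member, 1.99 Å, is shorter than C6-C4, 2.54 Å, and C2-C9 is further along than C6-C4 at the transition state of the tert-butyl member. On the position along the path, the transition state is early in both members. Turning from lengths to charges, the two members are about the same in the charge on C6, the charge on C2, the charge on C4 and the charge on C9, all at the transition state.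

The step ends in a bridged ring, drawn for the isopropyl member as `CC(C)C1=C[C@H]2N=N[C@]1(C)N=N2`. For the two products, the reaction energy in electronic energy between the separate, relaxed molecules of the two sides at ωB97M-V/def2-TZVP//B3LYP-D3(BJ)/def2-SVP in the gas phase for the tert-butyl member, -35.4 kcal/mol, is higher than that for the isopropyl member, -38.8 kcal/mol.

Does the C2-C9 distance at the transition state go along with the barrier here?

In this pair the lower barrier in electronic energy above the separated molecules at ωB97M-V/def2-TZVP//B3LYP-D3(BJ)/def2-SVP in the gas phase goes with the longer C2-C9 distance at the transition state.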